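`CC(C)CC[CH:3]=[O+:4][BH3-:1]`

The bonds that have to change are H1-C3, which forms, and B1-H1, which breaks, in `CC(C)CC[CH:3]=[O+:4][BH3-:1]>>CC(C)CC[CH2:3][O:4][BH2:1]`. As drawn, from left to right, this step is a hydride shift from boron to carbon in the Lewis adduct of a borane and a carbonyl compound.

Read the left side atom by atom. B1 carries H1 and two further hydrogens, is joined to O4, and bears the formal negative charge. O4 bears the formal positive charge and is drawn double to C3. C3 carries one hydrogen and a branched alkyl chain; the chain carbons bear no labels, and no bond among them takes part in the change. On the right side, C3 carries the former H1 beside its own hydrogen and the chain, O4 stands between C3 and B1 with a single bond to each, and B1 has two hydrogens left. Neither formal charge remains in that drawing. C3-O4 drops to a single bond, while B1-O4 is drawn single on both sides. B1 and C3 are both joined to O4, so H1 passes between two neighbours of one oxygen atom.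

Position and height of the transition state are matters for the calculation, and the terms of the account come next. What follows is electronic energy at B3LYP-D3(BJ)/def2-SVP in the gas phase wherever nothing else is named, with each barrier counted from the minimum at the reactant end of the path. The bond orders are of Wiberg's kind, in the IAO basis and the charges are IAO charges.

Where on the path does the transition state lie? The transition state comes at 3% of the stretch of the path in which the bonds change. The atoms to watch there are H1, B1 and C3: the distance from H1 to C3 belongs to the bond that forms, and the distance from H1 to B1 belongs to the bond that breaks. At 3% of the stretch of the path in which the bonds change the electronic energy at B3LYP-D3(BJ)/def2-SVP in the gas phase is 15.5 kcal/mol above the minimum at the reactant end of the path, with H1-C3 at 2.10 Å (bond order 0.06), B1-H1 at 1.24 Å (0.88).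

How high does the transition state stand? The calculation gives a 15.5 kcal/mol barrier in electronic energy above the minimum at the reactant end of the path at B3LYP-D3(BJ)/def2-SVP in the gas phase, set beside a 13.8 kcal/mol barrier in electronic energy above the minimum at the reactant end of the path at ωB97M-V/def2-TZVP//B3LYP-D3(BJ)/def2-SVP in the gas phase.

How far have H1-C3 and B1-H1 come in bond order at the transition state, taken as a pair? The two forming and breaking bonds have made 6% of their change in bond order at the transition state, on average: by that measure (under 40% early, over 60% late) it is early; where it lies on the way, in per cent of the stretch, is another measure. The path has a single stage.

Then the same three atoms claim attention again, with H1 named beside C3 and beside B1. At 74% of the stretch of the path in which the bonds change the electronic energy at B3LYP-D3(BJ)/def2-SVP in the gas phase is 10.2 kcal/mol below the minimum at the reactant end of the path, with H1-C3 at 1.14 Å (bond order 0.79), B1-H1 at 1.75 Å (0.11). The point at 74% of that stretch is not the path's end: its energy stands 26.9 kcal/mol above the minimum at the product end of the path. The step as a whole comes to a -37.1 kcal/mol reaction energy in electronic energy between the minima at the two ends of the path at B3LYP-D3(BJ)/def2-SVP in the gas phase.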